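`[CH2:9]=[CH:7][CH:5]=[CH2:6].CN(C)C(=O)C[CH:2]=[O:8]`

What happens to the barrier when a trifluoromethyl group takes the place of a hydrogen on C6 of the diene that adds to this aldehyde?

Let us begin with the drawing, before any energy. The aldehyde partner is `CN(C)C(=O)C[CH:2]=[O:8]`: its carbonyl carbon C2 bears a methylene that leads on to the dimethylamide group, and O8 is the carbonyl oxygen. In the hydrogen member it meets `[CH2:9]=[CH:7][CH:5]=[CH2:6]`, whose two ends, C9 and C6, are both methylene ends. In the trifluoromethyl member it meets `FC(F)(F)/[CH:6]=[CH:5]/[CH:7]=[CH2:9]`. Here C6 carries the trifluoromethyl group, while C9 stays a methylene end.

The whole reaction, drawn for the hydrogen member, is `[CH2:9]=[CH:7][CH:5]=[CH2:6].CN(C)C(=O)C[CH:2]=[O:8]>>CN(C)C(=O)C[C@@H:2]1[CH2:9][CH:7]=[CH:5][CH2:6][O:8]1`. C9-C2 forms and C6-O8 forms, so a ring of six atoms closes. C2-O8 drops to a single bond, C9-C7 and C5-C6 drop to single bonds, and C7-C5 rises to a double bond. So the group we changed sits directly on an atom that gains a bond.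

What might such a group do? Someone looking only at these structures could reason it through, and a forecaster tried. The forecaster reasoned that a strongly withdrawing group would pull density out of the diene. It reasoned that the diene would then donate less well into the carbonyl. The forecaster expected positive character to build up at C6, and it judged that the trifluoromethyl group would destabilize that charge. The forecaster concluded that the hydrogen member would have the lower barrier, and it guessed a size for the gap.

Now to the energies: unless the sentence names something else, read every energy as electronic energy at ωB97M-V/def2-TZVP on geometries from B3LYP-D3(BJ)/def2-SVP in the gas phase and every barrier as measured from the separated molecules. The members are compared by their endo transition states, and the exo ones are left out. On the direction of the effect, the blind forecast that the hydrogen member would have the lower barrier does not hold: the barrier in electronic energy above the separated molecules at ωB97M-V/def2-TZVP//B3LYP-D3(BJ)/def2-SVP in the gas phase for the trifluoromethyl member, 23.5 kcal/mol, is lower than that for the hydrogen member, 25.0 kcal/mol. As a single difference between the members, the barrier in electronic energy above the separated molecules at ωB97M-V/def2-TZVP//B3LYP-D3(BJ)/def2-SVP in the gas phase of the trifluoromethyl member lies 1.5 kcal/mol below that of the hydrogen member. The blind forecast of 3.0 kcal/mol for the gap by which the hydrogen member would lie below the other, both barriers taken in electronic energy above the separated molecules at ωB97M-V/def2-TZVP//B3LYP-D3(BJ)/def2-SVP in the gas phase, came out 4.5 kcal/mol too large.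

Let us turn to each transition state. The group stands on C6. The bond to ask about next is C6-O8, and then C9-C2. By bond order is meant the Wiberg bond order in the IAO basis, at B3LYP-D3(BJ)/def2-SVP. As for the position along the path, the transition state is central in both members. On how far these two bonds have come and how evenly they change, the two members are about the same in the mean share of their change in bond order that the two forming bonds have made, the share of its change in bond order that C9-C2 has made, the share of its change in bond order that C6-O8 has made and the synchronicity, all at the transition state. Within the trifluoromethyl member, one comparison can be made between its two forming bonds: C9-C2 is further along than C6-O8 at the transition state of the trifluoromethyl member.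

At the end of the path, the reaction energy in electronic energy between the separate, relaxed molecules of the two sides at ωB97M-V/def2-TZVP//B3LYP-D3(BJ)/def2-SVP in the gas phase for the trifluoromethyl member, -29.5 kcal/mol, is lower than that for the hydrogen member, -28.2 kcal/mol. For a closing look, the method behind the geometries supplies barriers of its own: the barrier in electronic energy above the separated molecules at B3LYP-D3(BJ)/def2-SVP in the gas phase for the trifluoromethyl member, 15.9 kcal/mol, is lower than that for the hydrogen member, 19.7 kcal/mol.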